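The question: how high is the barrier of the step `CC(=O)O[C:9]1=[CH:6][CH2:4][S:3](=O)(=O)[C@@H:1]1C>>CC(=O)O/[C:9]([CH:6]=[CH2:4])=[CH:1]\C.O=[S:3]=O`, and what does its transition state look like?

The forecaster could see the structures, the bonds that change, the level and the medium, and it could see no number of the calculation. The drawn reactant is a five-membered ring of four carbons and one sulfur. S3 bears two oxygens and is bonded to C4 and C1. C4 is a methylene, C6 bears one hydrogen, and the ring double bond runs between C6 and C9. C9 carries the ester oxygen, and C1 carries a methyl group and one hydrogen. C4-S3 breaks and C1-S3 breaks. C4-C6 rises to a double bond, C9-C1 rises to a double bond, and C6-C9 drops to a single bond. The drawn product is an open chain with the methyl group on C1 and the ester oxygen still on C9.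

As drawn, from left to right, this step is a cheletropic loss of sulfur dioxide from a 3-sulfolene to a diene.

The forecaster reasoned that the methyl group would stabilise developing radical or cationic character at C1. It reasoned that the lone pair of the ester oxygen on C9 would donate into the forming C9-C1 double bond. The forecaster concluded that both effects should favour the breaking of C1-S3 over that of C4-S3, the bond to an unsubstituted methylene. It expected a clearly longer C1-S3 than C4-S3 at the transition state. For the barrier, the forecaster reasoned from the value that unsubstituted cyclic sulfones of this type should have. It expected the methyl group and the ester oxygen to take something off that value. The forecaster assumed that the gain in entropy would be only partly developed at the transition state. It reasoned that the bonds to sulfur would be stretched well past their equilibrium lengths, while it expected the diene to be far from planar and fully formed. The forecaster concluded that the transition state should be central.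

Now the calculation, and with it the two bonds to sulfur. The path starts with C4-S3 at 1.84 Å at the reactant end of the path, and the optimised saddle point has C4-S3 at 2.40 Å at the transition state. The forecast of 2.25 Å for C4-S3 is 0.15 Å shorter than the calculated value and counts as a hit. The other bond to sulfur starts with C1-S3 at 1.86 Å at the reactant end of the path, and the saddle point has C1-S3 at 2.21 Å at the transition state. The forecast of 2.45 Å for C1-S3 is 0.24 Å longer than the calculated value. Set side by side, C4-S3 at the transition state, 2.40 Å, is longer than C1-S3, 2.21 Å. The forecast that C1-S3 would be the longer of the two does not hold.

The next thing to ask is how far each bond has come at the saddle point. By bond order is meant the Wiberg bond order in the IAO basis, by charge the IAO charge, at B3LYP-D3(BJ)/def2-SVP. The two bonds to sulfur appear as C4-S3 with a bond order of 0.30 at the transition state and C1-S3 with a bond order of 0.39. The carbon skeleton, where the diene is being built, shows C4-C6 with a bond order of 1.42, C9-C1 with a bond order of 1.27 and C6-C9 with a bond order of 1.45. The charge on the sulfur atom runs from S3 with a charge of 1.90 e at the reactant end of the path to S3 with a charge of 1.51 e at the transition state. For the pair of breaking bonds the calculation reports a synchronicity of 0.89 at the transition state. The path runs in one stage. C4-S3 stands at 59% of its change in bond order at the transition state, and C1-S3 stands at 48% of its change in bond order. On average the two breaking bonds stand at 53% of their change in bond order. On the position of the saddle point, the blind forecast that the transition state would be central holds: the saddle point is central.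

What remains is the energy. Unless something else is named, an energy here is a free energy (harmonic, 1 M) at ωB97M-V/def2-TZVP on geometries from B3LYP-D3(BJ)/def2-SVP in the gas phase, and a barrier is counted from the minimum at the reactant end of the path. The two ends of the path are separated by a reaction energy of 7.1 kcal/mol in free energy (harmonic, 1 M) between the minima at the two ends of the path at ωB97M-V/def2-TZVP//B3LYP-D3(BJ)/def2-SVP in the gas phase. Going from the gas phase to the SMD (solvation model based on density) continuum model of toluene at B3LYP-D3(BJ)/def2-SVP, in electronic energy, moves the barrier, counted from the reactant at its lowest located minimum, by 0.2 kcal/mol, which counts as about the same. Going from the gas phase to the SMD (solvation model based on density) continuum model of acetonitrile at B3LYP-D3(BJ)/def2-SVP, in electronic energy, moves the barrier, counted from the reactant at its lowest located minimum, by 0.5 kcal/mol, which counts as about the same. Across the functionals and basis sets, the barrier in free energy (harmonic, 1 M) above the minimum at the reactant end of the path in the gas phase, always with the saddle point and the minima on both sides as optimised at B3LYP-D3(BJ)/def2-SVP, comes to 16.1 kcal/mol at B3LYP-D3(BJ)/def2-SVP, 26.5 kcal/mol at M06-2X/6-31G(d), 24.6 kcal/mol at ωB97X-D/def2-SVP, 29.3 kcal/mol at ωB97X-D/def2-TZVP and 29.7 kcal/mol at ωB97M-V/def2-TZVP. The blind forecast of 31.0 kcal/mol for the barrier in free energy (harmonic, 1 M) above the minimum at the reactant end of the path at ωB97M-V/def2-TZVP//B3LYP-D3(BJ)/def2-SVP in the gas phase lies 1.3 kcal/mol over the calculated value and counts as a hit.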